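`C[C@:6]1(C2CCC2)[CH:7]=[CH:2][CH2:5][S:3]1(=O)=O`

I start with what both reactions share. Each begins with a five-membered ring of S3, C5, C2, C7 and C6. S3 carries two oxygens, C7 and C2 share a double bond, and C6 carries a methyl group. Each ends in a diene and sulfur dioxide. I read the bond changes off the drawing. Two bonds break, C6-S3 and C5-S3. C6-C7 rises to a double bond, and so does C2-C5. C7-C2 drops to a single bond. For the cyclobutyl member I write this as `C[C@:6]1(C2CCC2)[CH:7]=[CH:2][CH2:5][S:3]1(=O)=O>>C/[C:6](C1CCC1)=[CH:7]\[CH:2]=[CH2:5].O=[S:3]=O`. For the 4-methoxyphenyl member I write it as `COc1ccc([C@:6]2(C)[CH:7]=[CH:2][CH2:5][S:3]2(=O)=O)cc1>>COc1ccc(/[C:6](C)=[CH:7]/[CH:2]=[CH2:5])cc1.O=[S:3]=O`.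

Now the one change. The second group on C6 is a cyclobutyl ring in one member and a 4-methoxyphenyl ring in the other. That group stands directly on C6, a reacting atom that loses its bond to S3. C5 bears two hydrogens in both members, and S3 lies between C5 and C6.

I have my questions ready. How high is each barrier? How long is C6-S3 at each saddle point? How do the two breaking bonds compare within each member? Where does each reaction end?

I take the barrier now. What follows is electronic energy at ωB97M-V/def2-TZVP on geometries from B3LYP-D3(BJ)/def2-SVP in the gas phase wherever nothing else is named, with each barrier counted from the reactant at its lowest located minimum. Going from the 4-methoxyphenyl member to the cyclobutyl member raises the barrier in electronic energy above the reactant at its lowest located minimum at ωB97M-V/def2-TZVP//B3LYP-D3(BJ)/def2-SVP in the gas phase by 3.5 kcal/mol, from 31.8 kcal/mol to 35.3 kcal/mol.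

Next I look at the saddle points. The group stands on C6. The bond to ask about next is C6-S3. How long is it in each member? C6-S3 at the transition state of the 4-methoxyphenyl member, 2.49 Å, is longer than that bond at the transition state of the cyclobutyl member, 2.45 Å.

Then I turn to C5-S3, and I set it beside C6-S3 within each member. C6-S3 at the transition state of the 4-methoxyphenyl member, 2.49 Å, is longer than C5-S3, 2.25 Å. C5-S3 at the transition state of the cyclobutyl member, 2.28 Å, is shorter than C6-S3, 2.45 Å.

Now I want the bond orders, to see how the two breaking bonds have moved. By bond order is meant the Wiberg bond order in the IAO basis, at B3LYP-D3(BJ)/def2-SVP. The two members are about the same in the mean share of their change in bond order that the two breaking bonds have made and the synchronicity, all at the transition state. Where does the saddle point stand on the path? The transition state is central in both members.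

I go to the end of the step, with the diene and sulfur dioxide apart. The reaction energy in electronic energy between the separate, relaxed molecules of the two sides at ωB97M-V/def2-TZVP//B3LYP-D3(BJ)/def2-SVP in the gas phase for the cyclobutyl member, 18.0 kcal/mol, is higher than that for the 4-methoxyphenyl member, 14.8 kcal/mol.

One last look goes to the same two barriers, now from the method behind the geometries. Here the barrier in electronic energy above the reactant at its lowest located minimum at B3LYP-D3(BJ)/def2-SVP in the gas phase for the cyclobutyl member, 20.5 kcal/mol, is higher than that for the 4-methoxyphenyl member, 17.2 kcal/mol.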